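`[H]/[N:3]=[C:2](\N)[C:9]1(C)C[CH:8]1C[CH3:6]`

Two bonds to make, C8-C6 and N3-H6, and two to break, C6-H6 and C8-C9. The step as drawn: `[H]/[N:3]=[C:2](\N)[C:9]1(C)C[CH:8]1C[CH3:6]>>C[C:9](C[CH:8]1C[CH2:6]1)=[C:2](N)[NH2:3]`. Reading the reactant: C8 and C9 belong to a three-membered ring, whose third member is a methylene carbon. C9 also carries a methyl group and C2, and C2 carries two nitrogens, with N3 the doubly bonded one. C8 carries an ethyl chain, C6 is its terminal carbon, and H6 is one of the three hydrogens on C6.

On the product side the former H6 sits on N3, which now has two hydrogens. C2-N3 drops to a single bond and C2-C9 rises to a double bond. The nitrogen that is not labelled keeps its place on C2. There is a three-membered ring in the product as well, but a different one: C8, C6 and the methylene carbon of the old ethyl chain. C9 has left the ring, and the old ring methylene now links C9 to C8. At the transition state the reacting atoms form a ring of six atoms: N3, C2, C9, C8, C6, H6.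

In these notes barriers are counted from the minimum at the reactant end of the path; unless something else is named they are given in electronic energy, in the gas phase, at B3LYP-D3(BJ)/def2-SVP. The bond orders are of Wiberg's kind, in the IAO basis.

The bonds to watch along the path are C8-C6, N3-H6, C6-H6 and C8-C9. Where do these atoms stand at the start of the stretch? 1% into the stretch of the path in which the bonds change, the electronic energy at B3LYP-D3(BJ)/def2-SVP in the gas phase stands at 28.0 kcal/mol above the minimum at the reactant end of the path; C8-C6 is 2.58 Å long (bond order 0.00), N3-H6 is 2.02 Å long (0.04), C6-H6 is 1.10 Å long (0.91), C8-C9 is 1.82 Å long (0.81).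

Where does the transition state lie on the way? The transition state comes at 63% of the stretch of the path in which the bonds change. How high does it stand? The calculation gives a 76.2 kcal/mol barrier in electronic energy above the minimum at the reactant end of the path at B3LYP-D3(BJ)/def2-SVP in the gas phase. Right beside it stands an 85.0 kcal/mol barrier in electronic energy above the minimum at the reactant end of the path at ωB97M-V/def2-TZVP//B3LYP-D3(BJ)/def2-SVP in the gas phase.

How far have the bond changes come there? Judged by how far the bond changes have come at the transition state, 50% on average (under 40% early, over 60% late), the transition state is central; the per cent of the stretch says where it lies on the way, which is another measure. Which has come further at the transition state, C8-C9 or C8-C6? At the transition state, C8-C9 is further along than C8-C6. And which of C8-C9 and C6-H6? At the transition state, C6-H6 is less advanced than C8-C9. The path runs in one stage.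

Back to the four bonds, with H6 and C8 the atoms to look at. 97% into the stretch of the path in which the bonds change, the electronic energy at B3LYP-D3(BJ)/def2-SVP in the gas phase stands at 37.4 kcal/mol above the minimum at the reactant end of the path; C8-C6 is 1.71 Å long (bond order 0.90), N3-H6 is 1.01 Å long (0.84), C6-H6 is 1.85 Å long (0.05), C8-C9 is 2.42 Å long (0.01). At 97% of that stretch the path is not yet at its end: the energy there lies 23.6 kcal/mol above the minimum at the product end of the path. The step carries a 13.8 kcal/mol reaction energy in electronic energy between the minima at the two ends of the path at B3LYP-D3(BJ)/def2-SVP in the gas phase.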